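In `C[c:7]1[n:4][n:3][cH:5][n:1][n:10]1.Br[C:11]#[CH:8]>>C[C@:7]12[N:4]=[N:3][C@H:5]([N:1]=[N:10]1)[CH:8]=[C:11]2Br`, two bonds have to be made, C7-C11 and C5-C8, and the drawing marks none as broken. The step drawn here, read from left to right, is a Diels-Alder reaction of an azine with an alkyne. The molecule `C[c:7]1[n:4][n:3][cH:5][n:1][n:10]1` is a tetrazine, a six-membered ring of four nitrogens and two carbons. Its carbons, C7 and C5, are linked through N4 and N3 on one side and through N1 and N10 on the other. C7 bears a methyl group and C5 a hydrogen. The partner `[CH:8]#[C:11]Br` is bromoethyne: C11 bears the bromine, C8 a hydrogen, and C11-C8 is a triple bond. The new bond C7-C11 joins the methyl-bearing carbon to the bromine-bearing one, and the new bond C5-C8 joins the two carbons that each bear a hydrogen. The product `C[C@:7]12[N:10]=[N:1][C@H:5]([CH:8]=[C:11]1Br)[N:3]=[N:4]2` is bicyclic, with C7 and C5 as bridgeheads and three bridges of two atoms each between them. In this product, C11-C8 drops to a double bond, and N4-N3 and N10-N1 are double bonds. The bonds C7-N4, C7-N10, N3-C5 and N1-C5 are single bonds. Each reaction energy is taken between the separate, relaxed molecules of the two sides; the comparison is of electronic energies in the gas phase; the geometries come from B3LYP-D3(BJ)/def2-SVP and stay the same at both levels. This step's reaction energy is -36.8 kcal/mol at B3LYP/def2-SVP and -45.3 kcal/mol at B3LYP-D3(BJ)/def2-SVP, a shift of -8.5 kcal/mol. For this class (182 counted steps), the median shift is -8.8 kcal/mol, with eight of ten between -11.0 kcal/mol and -6.9 kcal/mol; this step is among those counted and lies inside that span. For a further step of this class, the reaction energy at B3LYP-D3(BJ)/def2-SVP is estimated as the one at B3LYP/def2-SVP less 8.8 kcal/mol; 2.2 kcal/mol is the margin, that span's farthest reach from its median; such a margin covers the move from one level to the other and says nothing of the error left at the second. For this step the rule yields -36.8 kcal/mol less 8.8 kcal/mol, that is -45.6 kcal/mol; the value computed at B3LYP-D3(BJ)/def2-SVP is -45.3 kcal/mol, a gap of 0.3 kcal/mol, inside the margin; taken over unchanged, the value at B3LYP/def2-SVP would lie 8.5 kcal/mol from the one at B3LYP-D3(BJ)/def2-SVP.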